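`C[N:3]([C:5]#N)[C:7](N)=[CH2:9]`

The reactant, `C=[C:7]([NH2:4])[N:3](C)[C:5]#N`, is built around the carbon C7. On C7 sit three things: a terminal methylene group, C9; an amino group, N4; and the nitrogen N3. N3 in turn bears a methyl group and a cyano group, whose carbon is C5. The cyano carbon therefore has two neighbours across C7 that it might be handed to, the amino nitrogen and the methylene carbon, and in either case the four reacting atoms make a four-membered ring.

In channel 1, written `C=[C:7]([NH2:4])[N:3](C)[C:5]#N>>C=[C:7]=[N:3]C.N#[C:5][NH2:4]`, N4-C5 forms, N3-C5 breaks and C7-N4 breaks. The molecule is then in two parts, `C=C=NC` and `N#CN`. In channel 2, written `C[N:3]([C:5]#N)[C:7](N)=[CH2:9]>>C/[N:3]=[C:7](\N)[CH2:9][C:5]#N`, C9-C5 forms and N3-C5 breaks, and a single product results, `C/[N:3]=[C:7](\N)[CH2:9][C:5]#N`, with C9-C7 drawn single and C7-N3 drawn double.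

The forecaster reasoned that the amino group pushes electron density through C7 onto C9, so that C9 should be the nucleophilic end facing an electrophilic C5. It argued that channel 2 would use this polarity, cleaving one bond and making one strong carbon-carbon bond, and that the skeleton would stay whole. For channel 1 the forecaster thought N4 the poorer nucleophile, since its lone pair would be lent to the double bond. It expected the cumulated product to be high in energy, and it expected the fragmentation to give up the conjugation of the reactant. The forecaster expected that channel 2 would have the lower barrier, by a gap of its own estimate.

Now the two saddle points. For channel 1 the calculation gives N4-C5 at 1.43 Å and N3-C5 at 2.20 Å and C7-N4 at 1.56 Å at the transition state of channel 1. For channel 2 it gives C9-C5 at 1.93 Å and N3-C5 at 1.46 Å at the transition state of channel 2. A word on how progress is counted: bond orders are Wiberg bond orders in the IAO basis, at B3LYP-D3(BJ)/def2-SVP on the data set's geometries. By that count, on average the three forming and breaking bonds stand at 65% of their change in bond order at the transition state of channel 1, and the transition state of channel 1 is late. Within that ring, at the transition state of channel 1, N3-C5 and N4-C5 are about equally far along, and at the transition state of channel 1, C7-N4 is less advanced than N3-C5. For the other ring, on average the two forming and breaking bonds stand at 36% of their change in bond order at the transition state of channel 2, and the transition state of channel 2 is early.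

Before any energies, the convention: the level is B3LYP-D3/TZVP in the gas phase and the energies are given in electronic energy, unless something else is named; a barrier is counted from the reactant as the data set optimised it on its own. The energies are the RGD1 data set's own, at B3LYP-D3/TZVP; the set assigned each saddle point to its reaction with a trained classifier and reports no path followed from any of them at a DFT level; bond orders and charges are ours, at B3LYP-D3(BJ)/def2-SVP on the data set's geometries. On the two barriers: the blind forecast that channel 2 would have the lower barrier holds: the barrier in electronic energy at B3LYP-D3/TZVP in the gas phase (above the reactant as the data set optimised it on its own) on channel 2, 44.4 kcal/mol, is lower than that on channel 1, 66.8 kcal/mol. The calculation finds that the barrier in electronic energy at B3LYP-D3/TZVP in the gas phase (above the reactant as the data set optimised it on its own) of channel 2 lies 22.4 kcal/mol below that of channel 1. On the size of that gap: the blind forecast of 8.0 kcal/mol for the gap by which channel 2 would lie below the other, both barriers taken in electronic energy at B3LYP-D3/TZVP in the gas phase (above the reactant as the data set optimised it on its own), came out 14.4 kcal/mol too small. As the verdict, channel 2 is favoured over channel 1, of the channels that the data set holds from this reactant. For the two product sides the calculation finds that the reaction energy in electronic energy at B3LYP-D3/TZVP in the gas phase (between the molecules of the two sides, each as the data set optimised it on its own) on channel 1, 21.9 kcal/mol, is higher than that on channel 2, -15.8 kcal/mol.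

Both channels give up the same bond to the cyano carbon. How long is N3-C5 at each transition state, and how does that sit with the barrier? In this pair the lower barrier in electronic energy at B3LYP-D3/TZVP in the gas phase goes with the shorter N3-C5 distance at the transition state.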